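How close does a forecast from the structures alone come for the step `C[S:4]Cc1ccco1.C[CH2:7][Br:6]>>C[S@+:4](Cc1ccco1)[CH2:7]C.[Br-:6]`?

The forecaster thought that S4 would reach C7 from the back side and push the bromine out as bromide. The step drawn here, read from left to right, is a bimolecular alkylation of a sulfide by an alkyl halide to a sulfonium salt. Partner A is `C[S:4]Cc1ccco1`, which bears S4, and partner B is `C[CH2:7][Br:6]`, which bears Br6 and C7. Let us read the drawing patiently. S4 carries a methyl group and a methylene group. That methylene group stands on a furan ring of five atoms. C7 carries a methyl group, two hydrogens and Br6. Two bonds change: S4-C7 forms and C7-Br6 breaks.

The forecaster reasoned that the furan ring would leave the lone pair on S4 largely intact. It thought that S4 should behave like the sulfur of an ordinary dialkyl sulfide and be only slightly weakened. The forecaster expected C7 to be easy to reach, with a single methyl group on it. It argued that bromide should leave readily and that the polar medium would carry it. The forecaster concluded that the furan-bearing group should raise the barrier slightly above that of a plain sulfide. The forecaster reasoned that the ion pair would lie close in energy to the partners, so the transition state should be central. It pictured the forming sulfur-carbon bond and the breaking carbon-bromine bond with about equal lengths at that point.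

Now to the calculation, and to the shape of the path. The path runs in one stage. We can follow the two bonds along it. The reactant end has C7-Br6 at 2.00 Å at the reactant end of the path, and the product end has S4-C7 at 1.83 Å at the product end of the path. The three reacting atoms make an angle S4-C7-Br6 of 162° at the transition state. For the forming bond, the optimised structure has S4-C7 at 2.51 Å at the transition state. The forecast of 2.45 Å for S4-C7 was 0.06 Å too short, which counts as a hit. Then comes the breaking bond, with C7-Br6 at 2.59 Å. The forecast of 2.50 Å for C7-Br6 was 0.09 Å too short, which counts as a hit.

How far has each bond come? The charges are IAO charges and the bond orders are of Wiberg's kind, in the IAO basis, at B3LYP-D3(BJ)/ma-def2-SVP (with p functions on hydrogen). The structure carries S4-C7 with a bond order of 0.39 at the transition state and C7-Br6 with a bond order of 0.41. S4-C7 has made 40% of its change in bond order, and C7-Br6 has made 57% of its change in bond order. The two forming and breaking bonds have made 49% of their change in bond order on average. As for the position of the saddle point on the path, the blind forecast that the transition state would be central holds: the saddle point is central.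

What about the charges? The reactant end has a charge of 0.04 e on S4 at the reactant end of the path, and the saddle point has a charge of 0.26 e on S4 at the transition state. The bromine tells its side with a charge of -0.16 e on Br6 at the reactant end of the path and a charge of -0.67 e on Br6 at the transition state. Across the two molecules, partner A has given up 0.31 e of charge at the transition state, and partner B has taken up 0.31 e of charge at the transition state. The frontier orbitals of the two partners come next. The gap from the HOMO of partner B to the LUMO of partner A at B3LYP-D3(BJ)/ma-def2-SVP (with p functions on hydrogen), 7.2 eV, is larger than the gap from the HOMO of partner A to the LUMO of partner B at B3LYP-D3(BJ)/ma-def2-SVP (with p functions on hydrogen), 5.7 eV.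

Last come the energies, and with them the convention behind them. Barriers are counted from the complex of the two partners; unless something else is named they are given in electronic energy, in a conductor-like polarizable continuum model of acetonitrile, at ωB97M-V/def2-TZVP//B3LYP-D3(BJ)/ma-def2-SVP (with p functions on hydrogen); the geometries were optimised in that medium too. What does it cost to bring the two partners into their shapes at the saddle point? The electronic distortion energy of partner B at B3LYP-D3(BJ)/ma-def2-SVP (with p functions on hydrogen) in a conductor-like polarizable continuum model of acetonitrile, 23.3 kcal/mol, is larger than that of partner A, 0.3 kcal/mol. Against this stands an electronic interaction energy of -11.6 kcal/mol between the two distorted partners at the transition state at B3LYP-D3(BJ)/ma-def2-SVP (with p functions on hydrogen) in a conductor-like polarizable continuum model of acetonitrile. The 0.3 kcal/mol of electronic energy to distort partner A, the 23.3 kcal/mol of electronic energy to distort partner B and the electronic interaction energy of -11.6 kcal/mol between them add up to the barrier of 12.0 kcal/mol in electronic energy above the separated molecules at B3LYP-D3(BJ)/ma-def2-SVP (with p functions on hydrogen) in a conductor-like polarizable continuum model of acetonitrile. Over the step as a whole, the calculation yields a reaction energy of -7.8 kcal/mol in electronic energy between the minima at the two ends of the path at ωB97M-V/def2-TZVP//B3LYP-D3(BJ)/ma-def2-SVP (with p functions on hydrogen) in a conductor-like polarizable continuum model of acetonitrile. At this level and between these minima, the calculation puts the ion pair lower in energy, relative to the partners, than was forecast. For the height of the step, it arrives at a barrier of 22.4 kcal/mol in electronic energy above the complex of the two partners at ωB97M-V/def2-TZVP//B3LYP-D3(BJ)/ma-def2-SVP (with p functions on hydrogen) in a conductor-like polarizable continuum model of acetonitrile. The blind forecast of 22.0 kcal/mol for the barrier in electronic energy above the complex of the two partners at ωB97M-V/def2-TZVP//B3LYP-D3(BJ)/ma-def2-SVP (with p functions on hydrogen) in a conductor-like polarizable continuum model of acetonitrile was 0.4 kcal/mol too low, which counts as a hit.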